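`[H]/N=[C:6](\[CH:8]=C)[CH2:9][CH:1]=O`

One change only: the hydrogen on C8 is swapped for a methyl group. The hydrogen member is `[H]/N=[C:6](\[CH:8]=C)[CH2:9][CH:1]=O`, the methyl member is `[H]/N=[C:6](\[C:8](=C)C)[CH2:9][CH:1]=O`. Everything beyond that group is the same in the two drawings: the imine carbon C6, the methylene C9, the aldehyde carbon C1.

Where does the group sit? Directly on a reacting atom. In the reactant C8 is bonded to C6; in the product it is bonded to C1. Between the two drawings C6-C8 breaks, C1-C8 forms and C9-C1 breaks. C6 and C9 are left as neighbours in the small product `N=[C:6]=[CH2:9]`, and the aldehyde carbon is found on the vinyl carbon in `C=[CH:8][CH:1]=O` or `C=[C:8](C)[CH:1]=O`. The reacting atoms C1, C8, C6 and C9 make a ring of four atoms at the saddle point.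

Questions to keep open. What does a methyl group on C8 do to the barrier? Do the two bonds at C8 look different at the saddle point? Does C9-C1, which is not attached to C8, notice anything?

Conventions before any energy: unless something else is named, an energy here is an electronic energy at B3LYP-D3/TZVP in the gas phase, and a barrier is counted from the reactant as the data set optimised it on its own. The energies are the RGD1 data set's own, at B3LYP-D3/TZVP; the set assigned each saddle point to its reaction with a trained classifier and reports no path followed from any of them at a DFT level; bond orders and charges are ours, at B3LYP-D3(BJ)/def2-SVP on the data set's geometries.

On the barrier, the computed result is that going from the hydrogen member to the methyl member raises the barrier in electronic energy at B3LYP-D3/TZVP in the gas phase (above the reactant as the data set optimised it on its own) by 1.5 kcal/mol, from 78.7 kcal/mol to 80.2 kcal/mol.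

Now the saddle points, one bond at a time. A note on the measure: bond orders are Wiberg bond orders in the IAO basis, at B3LYP-D3(BJ)/def2-SVP on the data set's geometries.

The methyl group stands on C8. The bond to ask about next is the one C8 gives up, C6-C8. Side by side, the share of its change in bond order that C6-C8 has made at the transition state of the hydrogen member, 67%, and that at the transition state of the methyl member, 71%, are about the same.

Then the bond that C8 takes on. For it, the share of its change in bond order that C1-C8 has made at the transition state of the hydrogen member, 66%, and the share of its change in bond order that C8-C1 has made at the transition state of the methyl member, 62%, are about the same.

Then the bond remote from the group, C9-C1. Here the share of its change in bond order that C9-C1 has made at the transition state of the hydrogen member, 17%, and that at the transition state of the methyl member, 18%, are about the same.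

How do the bonds stand against each other within one member? For hydrogen: at the transition state of the hydrogen member, C1-C8 is further along than C9-C1, and at the transition state of the hydrogen member, C9-C1 is less advanced than C6-C8. For methyl: C8-C1 is further along than C9-C1 at the transition state of the methyl member, and C6-C8 is further along than C9-C1 at the transition state of the methyl member.

How evenly do the three bonds change? In the calculation, the synchronicity at the transition state of the hydrogen member, 0.67, and that at the transition state of the methyl member, 0.68, are about the same.

Averaged over the bonds, the mean share of their change in bond order that the three forming and breaking bonds have made at the transition state of the hydrogen member, 50%, and that at the transition state of the methyl member, 50%, are about the same. On position, the transition state is central in both members.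

What about the products' energy? The hydrogen member has a reaction energy of 24.1 kcal/mol in electronic energy at B3LYP-D3/TZVP in the gas phase (between the molecules of the two sides, each as the data set optimised it on its own) for the hydrogen member. The methyl member has a reaction energy of 23.1 kcal/mol in electronic energy at B3LYP-D3/TZVP in the gas phase (between the molecules of the two sides, each as the data set optimised it on its own) for the methyl member.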